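The step as drawn is `O=[N+]([O-])c1ccc(C[C:5]#[CH:2])cc1.C[B:7](Cl)[Cl:6]>>C[B:7](Cl)/[CH:2]=[C:5](/Cc1ccc([N+](=O)[O-])cc1)[Cl:6]`. Partner A is `[CH:2]#[C:5]Cc1ccc([N+](=O)[O-])cc1`, which bears C2 and C5, and partner B is `C[B:7](Cl)[Cl:6]`, which bears Cl6 and B7. C2 is the terminal alkyne carbon and bears one hydrogen. C5, the other alkyne carbon, bears a methylene group that links it to a benzene ring with a nitro group at the opposite ring position. B7 bears a methyl group and two chlorines, one of them Cl6. The step drawn here, read from left to right, is a haloboration of an alkyne, boron and the halogen adding to one side over four centres. Two bonds have to form, C2-B7 and C5-Cl6, and B7-Cl6 has to break; C2-C5 is drawn triple on the left and double on the right. How long are these forming and breaking bonds at the saddle point, and how far has each come?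

The saddle point has C2-B7 at 1.68 Å and C5-Cl6 at 2.48 Å and B7-Cl6 at 1.98 Å at the transition state. The breaking bond starts from B7-Cl6 at 1.77 Å at the reactant end of the path. The new bonds end with C2-B7 at 1.55 Å at the product end of the path and C5-Cl6 at 1.75 Å. Charges are IAO charges and bond orders are Wiberg bond orders in the IAO basis, at B3LYP-D3(BJ)/def2-SVP. Which of the two new bonds has come further? C2-B7 stands at 65% of its change in bond order at the transition state, and C5-Cl6 stands at 21% of its change in bond order. C2-B7 is further along than C5-Cl6 at the transition state. For the bond that breaks, B7-Cl6 stands at 37% of its change in bond order at the transition state. As for the position of the saddle point, the three forming and breaking bonds have made 41% of their change in bond order on average, and the saddle point is central.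

Which partner gives electrons? Partner A has given up 0.34 e of charge at the transition state, and partner B has taken up 0.34 e of charge at the transition state. The atoms of the forming C5-Cl6 bond carry C5 with a charge of -0.03 e at the reactant end of the path and Cl6 with a charge of -0.08 e. The saddle point has C5 with a charge of 0.20 e at the transition state and Cl6 with a charge of -0.22 e.

Now the energies. For these, energies are given in electronic energy at ωB97M-V/def2-TZVP//B3LYP-D3(BJ)/def2-SVP in the gas phase and a barrier is counted from the separated molecules, unless something else is named. What does it cost to bend each partner into shape? The electronic distortion energy of partner B at B3LYP-D3(BJ)/def2-SVP in the gas phase, 28.5 kcal/mol, is larger than that of partner A, 17.0 kcal/mol. Against these costs stands an electronic interaction energy of -34.5 kcal/mol between the two distorted partners at the transition state at B3LYP-D3(BJ)/def2-SVP in the gas phase. How high is the barrier? The calculation gives a barrier of 15.0 kcal/mol in electronic energy above the separated molecules at ωB97M-V/def2-TZVP//B3LYP-D3(BJ)/def2-SVP in the gas phase. Where does the step end? It ends with a reaction energy that comes to -17.7 kcal/mol in electronic energy between the separate, relaxed molecules of the two sides at ωB97M-V/def2-TZVP//B3LYP-D3(BJ)/def2-SVP in the gas phase.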